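Student: If a paper quotes a barrier for this azide and alkyne joining up, how much does that number depend on the level it was obtained at?

Tutor: Let us begin with the two molecules as they are drawn. The azide `Fc1ccc([N:1]=[N+:6]=[N-:5])cc1` has a chain of three nitrogen atoms. N1 sits on a benzene ring that carries a fluorine atom opposite the azide; N6 is the middle atom with the formal positive charge, and N5 is the free end with the formal negative charge. The alkyne `C[C:9]#[C:3]CO` has a triple bond between C9 and C3. C9 bears a methyl group, and C3 bears a hydroxymethyl group.

The product is `C[c:9]1[n:1](-c2ccc(F)cc2)[n:6][n:5][c:3]1CO`. Reading it against the starting materials, two bonds form: N1-C9 is a new bond, and N5-C3 is a new bond as well. The aryl-bearing nitrogen thus ends up next to the methyl-bearing carbon, and the far nitrogen next to the carbon with the hydroxymethyl group. At the saddle point the reacting atoms N1, N6, N5, C3 and C9 form a ring of five atoms.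

The saddle point and the minima on both sides were optimised at B3LYP-D3(BJ)/def2-SVP in the gas phase. All other levels are single points on those same structures. Before any energy, a convention: unless something else is named, an energy here is an electronic energy at B3LYP-D3(BJ)/def2-SVP in the gas phase, and a barrier is counted from the separated molecules.

Now your question splits in two. What does leaving the geometry's own level do to the barrier? And how high is the barrier at each level?

The shifts come first, one family of levels after another. Keeping the name of the starting level and exchanging only its basis set, going from B3LYP-D3(BJ)/def2-SVP to B3LYP-D3(BJ)/def2-TZVP//B3LYP-D3(BJ)/def2-SVP, in electronic energy in the gas phase, raises the barrier, counted from the separated molecules, by 4.1 kcal/mol. For the next family, going from B3LYP-D3(BJ)/def2-SVP to M06-2X/6-31G(d)//B3LYP-D3(BJ)/def2-SVP, in electronic energy in the gas phase, raises the barrier, counted from the separated molecules, by 4.3 kcal/mol. With the other basis set of that family, going from B3LYP-D3(BJ)/def2-SVP to M06-2X/def2-TZVP//B3LYP-D3(BJ)/def2-SVP, in electronic energy in the gas phase, raises the barrier, counted from the separated molecules, by 9.5 kcal/mol. In the third family, going from B3LYP-D3(BJ)/def2-SVP to ωB97X-D/def2-SVP//B3LYP-D3(BJ)/def2-SVP, in electronic energy in the gas phase, raises the barrier, counted from the separated molecules, by 4.7 kcal/mol. Finally, going from B3LYP-D3(BJ)/def2-SVP to ωB97X-D/def2-TZVP//B3LYP-D3(BJ)/def2-SVP, in electronic energy in the gas phase, raises the barrier, counted from the separated molecules, by 8.7 kcal/mol.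

With the shifts in hand, here are the heights in the same order of levels: the barrier in electronic energy above the separated molecules in the gas phase, always with the saddle point and the minima on both sides as optimised at B3LYP-D3(BJ)/def2-SVP, comes to 12.5 kcal/mol at B3LYP-D3(BJ)/def2-SVP, 16.6 kcal/mol at B3LYP-D3(BJ)/def2-TZVP, 16.8 kcal/mol at M06-2X/6-31G(d), 22.0 kcal/mol at M06-2X/def2-TZVP, 17.2 kcal/mol at ωB97X-D/def2-SVP and 21.2 kcal/mol at ωB97X-D/def2-TZVP.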